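Which bonds have to be made and broken in `C[S@+:1]([CH2-:3])[CH2:6][CH2:4]c1ccccc1F>>C[S:1][CH3:3].Fc1ccccc1[CH:4]=[CH2:6]`? The step drawn here, read from left to right, is an alpha',beta elimination of a free sulfonium ylide over five centres, the ylide carbon taking the beta hydrogen, giving an alkene and a sulfide. You make one bond, H4-C3, and you break two, H4-C4 and C6-S1. What do you find at these atoms in the reactant, `[CH2-:3][S@@+:1](C)[CH2:6][CH2:4]c1ccccc1F`? S1 bears a methyl group, C3 and C6, and it carries the formal positive charge. C3 is the ylide carbon: a carbon with two hydrogens and the formal negative charge, bound to S1 alone. C6 is a methylene carbon that links S1 to C4. And C4? It bears two hydrogens, H4 among them, and a benzene ring with a fluorine on the ring carbon next to the point of attachment. What do you have on the right? Two neutral molecules. In the sulfide, `C[S:1][CH3:3]`, C3 has become a methyl group through its new bond to the former H4. In the alkene, `[CH2:6]=[CH:4]c1ccccc1F`, C4-C6 rises to a double bond, C4 now bears the ring and one hydrogen, and C6 is a terminal methylene carbon. The geometries come from B3LYP-D3(BJ)/def2-SVP; the barriers, electronic energies in the gas phase, count from the reactant at its lowest located minimum. 8.8 kcal/mol at B3LYP/def2-SVP, 8.9 kcal/mol at B3LYP-D3(BJ)/def2-SVP: this step's barrier moves by +0.1 kcal/mol between the two. Among the 62 steps of its class computed alike the median move is +0.2 kcal/mol; between -0.9 kcal/mol and +0.8 kcal/mol lie eight of ten: this step lies inside that span. The class's median move, +0.2 kcal/mol, is slight, and the allowance is what counts; what carries over to a next step computed alike is the barrier at B3LYP/def2-SVP plus the class's median, with an allowance of 1.1 kcal/mol, as an estimate of the barrier at B3LYP-D3(BJ)/def2-SVP: it held in eight of ten or more of these steps. The bare distance between this step's two barriers is 0.1 kcal/mol; the sum comes to 9.0 kcal/mol with the median, 0.1 kcal/mol away: within the allowance. This step belongs to the 62 steps counted. On the same geometries the more reliable ωB97M-V/def2-TZVP gives this step a barrier of 16.1 kcal/mol.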